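How far along its path does the saddle point of this step lie, how does that go with the reaction energy, and does this step go with its class?

At the reactant end of the path, before any bond has started to change, both partners are whole: the amine borane `[BH3-:3][NH3+:4]` and the aldehyde `CCOC(=O)C(C)(C)[CH:1]=[O:5]`. The reaction as drawn is `[BH3-:3][NH3+:4].CCOC(=O)C(C)(C)[CH:1]=[O:5]>>[BH2:3][NH2:4].CCOC(=O)C(C)(C)[CH2:1][OH:5]`. As drawn, from left to right, this step is a transfer of two hydrogens from an amine borane to a carbonyl group.

Take the amine borane. Boron B3 and nitrogen N4 are joined by a single bond and carry formal charges, minus on B3 and plus on N4. Each of these two atoms bears three hydrogens and has no other neighbour. One hydrogen on each end takes part: H3 on B3 and H4 on N4. The other two hydrogens on each atom stay in place as drawn.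

Now the aldehyde. Its carbonyl carbon C1 bears one hydrogen and is double-bonded to O5, and O5 has no other neighbour. The remaining neighbour of C1 is a carbon with no hydrogen on it, which bears two methyl groups and an ethyl ester group. The ester group thus stands one atom away from C1, and none of its bonds changes as drawn.

Four drawn bonds change. H3 leaves B3: B3-H3 breaks and H3-C1 forms. H4 leaves N4: H4-N4 breaks and H4-O5 forms. Two bonds form and two break in the same step, the hydrogen from boron going to carbon and the hydrogen from nitrogen going to oxygen. C1-O5 drops to a single bond. B3-N4 is drawn as a single bond on both sides, and the formal charges on B3 and N4 are absent from the product as drawn.

At the product end stand two molecules: `[BH2:3][NH2:4]`, with two hydrogens on B3 and two on N4, and `CCOC(=O)C(C)(C)[CH2:1][OH:5]`, in which C1 bears two hydrogens, the former H3 among them, and O5 bears the former H4. The aldehyde has become a primary alcohol, and the carbon next to C1 still bears its two methyl groups and the ethyl ester group.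

A bond's progress is the share made of its change in Wiberg bond order from end to end of the path; the energies, electronic, in the gas phase, at B3LYP-D3(BJ)/def2-SVP, count from the complex of the two partners. 11.0 kcal/mol is the barrier, -15.7 kcal/mol the reaction energy. At the saddle point H4-O5 measures 1.38 Å (bond order 0.27), H3-C1 measures 1.42 Å (bond order 0.40), H4-N4 measures 1.14 Å (bond order 0.62) and B3-H3 measures 1.36 Å (bond order 0.54). On the mean the four forming and breaking bonds have come 35% of their way at the saddle point; the 235 steps of its class computed alike show a median of 38%, eight of ten between 34% and 40%: this step lies at the lower edge of that span, within a point of its end. These steps split at their median reaction energy, -17.5 kcal/mol: the more downhill half has its saddle points at a median of 36%, the other half at 39%: in this class the bonds have come less far at the saddle points of the more downhill steps; this step is of the less downhill half. The 167 classes computed alike, cut in three by their median reaction energies: in the most downhill third (-107.9 kcal/mol to -35.0 kcal/mol) the classes' saddle points lie at a median of 26%, in the middle third at 39%, in the third at the uphill end (-7.8 kcal/mol to +38.4 kcal/mol) at 51%; this step's class, at -17.5 kcal/mol, is of the middle third; for related steps textbooks know this direction, the more downhill the earlier the saddle point, as the Hammond postulate. Eight of ten or more of the steps of this step's class keep within 4 points of its median; allow for as much on a next step of the class; less far the more downhill that next step is.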